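Notes on this step, with one question up front: where does the chlorine stand at the moment boron is bonding to the alkyne carbon?

Drawn out, the step is `O=[N+]([O-])c1ccc([C:4]#[CH:8])cc1.C[B:2](Cl)[Cl:9]>>C[B:2](Cl)/[C:4](c1ccc([N+](=O)[O-])cc1)=[CH:8]\[Cl:9]`. As drawn, from left to right, this step is a haloboration of an alkyne, boron and the halogen adding to one side over four centres. Partner A is `[CH:8]#[C:4]c1ccc([N+](=O)[O-])cc1`, which bears C4 and C8, and partner B is `C[B:2](Cl)[Cl:9]`, which bears B2 and Cl9.

First, read the structures. C4 is the internal alkyne carbon and carries the benzene ring, with a nitro group para to the alkyne. C8 is the terminal carbon and carries one hydrogen, with no other group on it. B2 carries a methyl group and two chlorines, and Cl9 is one of those chlorines. The methyl group and the other chlorine stay on boron in the product. Two bonds form, C4-B2 and C8-Cl9, and one breaks, B2-Cl9. C4-C8 is drawn triple on the left and double on the right.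

That leaves three open things. Does Cl9 leave boron while it reaches for C8, or is it still held there once C4-B2 is short? How does charge move between the two partners? And what does it cost to bring each of them into shape?

The optimised saddle point has 1.75 Å for C4-B2 and 2.41 Å for C8-Cl9 and 1.96 Å for B2-Cl9 at the transition state. The yardsticks for these are B2-Cl9 at 1.77 Å at the reactant end of the path, C4-B2 at 1.58 Å at the product end of the path and C8-Cl9 at 1.75 Å.

By bond order is meant the Wiberg bond order in the IAO basis, by charge the IAO charge, at B3LYP-D3(BJ)/def2-SVP. With that settled, how far has each bond travelled? C4-B2 has covered 62% of the way to its product bond order at the transition state. C8-Cl9 has covered 24% of the way to its product bond order, and B2-Cl9 has covered 36% of the way to its product bond order. Set against each other, C4-B2 is further along than C8-Cl9 at the transition state, and C4-B2 is further along than B2-Cl9 at the transition state. In raw orders, the bond order of C8-Cl9 at the transition state, 0.25, is smaller than that of C4-B2, 0.59. Back to the chlorine: along the path C8-Cl9 and B2-Cl9 change together. And the path as a whole? Along the path the bonds change in one stage, and this is a central transition state.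

Which partner gives electrons on the way to the saddle point? Partner A has given up 0.25 e of charge at the transition state, and partner B has taken up 0.25 e of charge at the transition state.

Now the height of the climb. The setting, unless another is named: electronic energy with zero-point energy, ωB97M-V/def2-TZVP//B3LYP-D3(BJ)/def2-SVP, the gas phase, with a barrier measured from the separated molecules. For this step the calculation gives a 22.3 kcal/mol barrier at ωB97M-V/def2-TZVP//B3LYP-D3(BJ)/def2-SVP in the gas phase, in electronic energy with zero-point energy, above the separated molecules.

What does it cost to bend each partner into shape? The electronic distortion energy of partner A at B3LYP-D3(BJ)/def2-SVP in the gas phase, 16.0 kcal/mol, is smaller than that of partner B, 27.2 kcal/mol. Once bent, the two partners meet with an electronic interaction energy of -25.0 kcal/mol between the two distorted partners at the transition state at B3LYP-D3(BJ)/def2-SVP in the gas phase.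

Where does the step end? Its end comes with a reaction energy of -10.1 kcal/mol at ωB97M-V/def2-TZVP//B3LYP-D3(BJ)/def2-SVP in the gas phase, in electronic energy with zero-point energy, between the separate, relaxed molecules of the two sides.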